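Question: which bonds does this step make and break, between which named atoms, and what is each molecule on its two sides? In `CC(=O)[C@:2]1([Se@@:6](C)=[O:1])CCCC[CH2:5]1>>CC(=O)[C:2]1=[CH:5]CCCC1.C[Se:6][OH:1]`, the ring carbon C2 bears an acetyl group and Se6, and its ring neighbour C5 is a methylene carbon that bears H5. As drawn, from left to right, this step is a selenoxide syn elimination. The reactant `CC(=O)C1([Se@@](C)=O)CCCCC1` is a cyclohexane ring with both substituents on C2, which carries no hydrogen. Se6 bears a methyl group and O1, and O1 is drawn doubly bonded to Se6. The product side holds two molecules. The first, `CC(=O)[C:2]1=[CH:5]CCCC1`, is a cyclohexene with its acetyl group on C2, one end of the ring double bond. The second, `C[Se:6][OH:1]`, has Se6 bonded to a methyl group and to O1, and O1 bears the former H5. The new bond is H5-O1; H5-C5 and C2-Se6 are gone. C5-C2 rises to a double bond, and Se6-O1 drops to a single bond. At the transition state the reacting atoms form a ring of five atoms, and the arrangement is s-cis: the oxygen of the carbonyl group on C2 lies on the same side of its bond to C2 as the forming double bond C5-C2.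

The energies are electronic, in the gas phase; one set of geometries, optimised at B3LYP-D3(BJ)/def2-SVP, serves both levels; reaction energies are differences between the separate, relaxed molecules of the two sides. This step's reaction energy is -9.3 kcal/mol at B3LYP/def2-SVP and 2.4 kcal/mol at B3LYP-D3(BJ)/def2-SVP, a shift of +11.7 kcal/mol; so the reaction energy changes sign with the level. Over 99 counted steps of this class, the shift has its median at +8.2 kcal/mol; +6.4 kcal/mol to +11.7 kcal/mol holds eight of ten; this step is among those counted and lies at the upper end of that span. As to a further step of the class, the class's rule gives its reaction energy at B3LYP-D3(BJ)/def2-SVP as the one at B3LYP/def2-SVP plus 8.2 kcal/mol; the margin is 3.5 kcal/mol, that span's farthest reach from its median; it is the shift's spread that the margin measures: how near either level comes to the true value is another matter. For this step the rule yields -9.3 kcal/mol plus 8.2 kcal/mol, that is -1.1 kcal/mol; the calculation at B3LYP-D3(BJ)/def2-SVP has 2.4 kcal/mol, 3.5 kcal/mol away, inside the margin.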